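On the nitrone `C/[CH:1]=[N+:6](/C)[O-:3]`, C1 carries a methyl group and one hydrogen and is doubly bonded to N6; N6 carries a second methyl group and the formal positive charge, and O3, singly bonded to N6, carries the formal negative charge. On the alkyne `CCOC(=O)C[C:2]#[CH:4]`, C4 is the terminal carbon with its one hydrogen, and C2 bears a methylene group that leads on to the carbonyl carbon of an ethyl ester. Neither alkyne carbon holds the ester group directly: the methylene group stands between them.

The step as a whole is drawn as `C/[CH:1]=[N+:6](/C)[O-:3].CCOC(=O)C[C:2]#[CH:4]>>CCOC(=O)C[C:2]1=[CH:4][C@@H:1](C)[N:6](C)[O:3]1`. The drawn product holds a five-membered ring. Going round it, one meets C1, C4, C2, O3 and N6. Each new bond joins an end of the three-atom unit C1, N6, O3 to one carbon of the alkyne: C1 goes to C4 and O3 goes to C2. The labels thus fix the orientation: the carbon bearing the methylene side chain ends up on oxygen, and the terminal carbon ends up on C1.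

Two bonds form, C1-C4 and O3-C2. C1-N6 drops to a single bond, and C4-C2 is drawn triple on the left and double on the right. N6-O3 is drawn single on both sides.

The step drawn here, read from left to right, is a 1,3-dipolar cycloaddition of a nitrone to an alkyne.

What the drawing leaves open is the energy of the path and the place of the transition state along it. Two conventions apply to all that comes. Unless something else is named, an energy here is an electronic energy at B3LYP-D3(BJ)/def2-SVP in the gas phase and a barrier is counted from the complex of the two partners. By bond order is meant the Wiberg bond order in the IAO basis, by charge the IAO charge.

Where does the transition state lie? The transition state lies at 39% of the stretch of the path in which the bonds change. How far have the two forming bonds come there? Early or late is judged here by the bond orders: on average the two forming bonds have come 32% of their way at the transition state (early under 40%, late over 60%), which makes it early; the place on the way, in per cent of the stretch, is a second measure. How high is the barrier at this transition state? The calculation gives a barrier of 17.8 kcal/mol at B3LYP-D3(BJ)/def2-SVP in the gas phase, in electronic energy, above the complex of the two partners. Beside it stands a barrier of 20.5 kcal/mol at ωB97M-V/def2-TZVP//B3LYP-D3(BJ)/def2-SVP in the gas phase, in electronic energy, above the complex of the two partners. The path has a single stage.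

Attention turns to C1-C4 and O3-C2, the two bonds that form. The point at 51% of the stretch of the path in which the bonds change has an electronic energy at B3LYP-D3(BJ)/def2-SVP in the gas phase of 15.4 kcal/mol above the complex of the two partners, with 2.02 Å for C1-C4 (bond order 0.53), 2.03 Å for O3-C2 (0.44). N6 is the atom that joins C1 to O3 in the drawn ring, and C4-C2 links the two alkyne carbons. C1-C4 and O3-C2 stay in view at the next point. The point at 98% of that stretch has an energy of -30.6 kcal/mol, with 1.56 Å for C1-C4 (bond order 0.96), 1.46 Å for O3-C2 (0.96). The point at 98% of that stretch is not the path's end: its energy stands 8.3 kcal/mol above the minimum at the product end of the path. The step comes with a reaction energy of -38.9 kcal/mol at B3LYP-D3(BJ)/def2-SVP in the gas phase, in electronic energy, between the minima at the two ends of the path.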